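The question is how the step `CC(=O)N(C)[C@@]1(C)C[C@@H:4]2[CH:5]=[CH:7][C@H:8]1[N:1]=[N:3]2>>CC(=O)N(C)[C@@]1(C)C[CH:4]=[CH:5][CH:7]=[CH:8]1.[N:3]#[N:1]` runs: which bonds change, in what sequence, and how high its barrier stands.

C8 carries N1 and stands next to C7 and to the quaternary ring carbon, which bears a methyl group and the nitrogen of a methylated acetamide group. C4 carries N3 and stands next to C5 and to a methylene carbon. That methylene carbon is joined to the quaternary carbon. N1 and N3 share a double bond, and so do C5 and C7. In the drawing, C4-N3 and N1-C8 break. C7-C5 drops to a single bond, while C4-C5 and C8-C7 rise to double bonds. N1 and N3 leave as `N#N`, and the ring that stays is `CC(=O)N(C)[C@]1(C)C=CC=CC1`.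

The step drawn here, read from left to right, is a retro-Diels-Alder loss of dinitrogen from the bicyclic adduct of an azine and an alkene.

The forecaster reasoned that the products would lie far below the reactant. That should put the transition state early on the path. The forecaster judged the barrier from the kind of step alone, and it guessed a single figure. It expected the two breaking bonds to differ. The forecaster argued that C8 would feel the substituted quaternary carbon next to it, so N1-C8 should lengthen ahead of C4-N3. It expected one concerted path through a single transition state, with no intermediate and no separate second stage.

The level is B3LYP-D3(BJ)/def2-SVP in the gas phase and the energies are given in electronic energy, unless something else is named; a barrier is counted from the minimum at the reactant end of the path. Throughout, by bond order is meant the Wiberg bond order in the IAO basis.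

The bonds to watch on the way are C4-N3 and N1-C8: 4% into the stretch of the path in which the bonds change, the electronic energy at B3LYP-D3(BJ)/def2-SVP in the gas phase stands at 2.1 kcal/mol above the minimum at the reactant end of the path; C4-N3 is 1.60 Å long (bond order 0.85), N1-C8 is 1.62 Å long (0.84).

Where does the transition state lie? The transition state comes at 26% of the stretch of the path in which the bonds change. The blind forecast that the transition state would be early holds: the two breaking bonds have made 37% of their change in bond order at the transition state, on average: by that measure (under 40% early, over 60% late) it is early; where it lies on the way, in per cent of the stretch, is another measure.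

How high is the climb to it? The calculation gives a barrier in electronic energy above the minimum at the reactant end of the path at ωB97M-V/def2-TZVP//B3LYP-D3(BJ)/def2-SVP in the gas phase that comes to 10.2 kcal/mol. Beside it stands a barrier in electronic energy above the minimum at the reactant end of the path at B3LYP-D3(BJ)/def2-SVP in the gas phase that comes to 7.1 kcal/mol. The blind forecast of 27.0 kcal/mol for the barrier in electronic energy above the minimum at the reactant end of the path at B3LYP-D3(BJ)/def2-SVP in the gas phase lies 19.9 kcal/mol over the calculated value.

Do C4-N3 and N1-C8 change one after the other? The blind forecast that N1-C8 would change before C4-N3 along the path does not hold: along the path N1-C8 and C4-N3 change together. C4-N3 reaches half of its change at 34% of the stretch of the path in which the bonds change, and N1-C8 reaches half of its change at 34% of that stretch. The blind forecast that the path would run in one stage holds: the path runs in one stage.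

Take C4-N3 and N1-C8 again: 52% into the stretch of the path in which the bonds change, the electronic energy at B3LYP-D3(BJ)/def2-SVP in the gas phase stands at 2.9 kcal/mol below the minimum at the reactant end of the path; C4-N3 is 2.09 Å long (bond order 0.24), N1-C8 is 2.10 Å long (0.25).

At 52% of that stretch the path is not yet at its end: the energy there lies 33.5 kcal/mol above the minimum at the product end of the path. The step as a whole has a -36.4 kcal/mol reaction energy in electronic energy between the minima at the two ends of the path at B3LYP-D3(BJ)/def2-SVP in the gas phase.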